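Start with me at the reactant end of the path: you have two separate molecules in front of you, and every bond in them is as drawn. Here is the step with its reacting atoms labelled, and I want you to read it slowly from left to right: `CC(=O)[C:4]#[N+:9][S-:6].C/[CH:8]=[N:3]/c1ccc(Cl)cc1>>CC(=O)[C:4]1=[N:9][S:6][C@H:8](C)[N:3]1c1ccc(Cl)cc1`. The step drawn here, read from left to right, is a 1,3-dipolar cycloaddition of a nitrile sulfide to an imine.

Take the left-hand molecule first. Three atoms stand in a row, C4, N9 and S6, with C4 triply bonded to N9 and N9 singly bonded to S6. N9 carries a formal positive charge and S6 a formal negative charge. C4 also bears an acetyl group, and you will find that group again on the right-hand side.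

Now the right-hand molecule. C8 carries a methyl group and a hydrogen, and it is doubly bonded to N3. N3 bears a benzene ring with a chlorine atom opposite the point of attachment.

Compare the two sides and you can list the changes yourself. Two bonds form: C4-N3 and S6-C8. N3-C8 drops to a single bond. C4-N9, triple on the left, is drawn double on the right, and both formal charges have gone. The product holds a five-membered ring. Walk around it and you meet C4, N9, S6, C8 and N3, and then C4 again.

That is what the structures tell you. The rest has to come from the calculation, and we need our terms fixed for it. For the energies, unless the sentence names something else, read every energy as electronic energy at B3LYP-D3(BJ)/def2-SVP in the gas phase and every barrier as measured from the complex of the two partners. By bond order is meant the Wiberg bond order in the IAO basis, by charge the IAO charge.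

Now walk along the path and keep your eye on the atom pairs C4-N3 and S6-C8. The point at 24% of the stretch of the path in which the bonds change has an electronic energy at B3LYP-D3(BJ)/def2-SVP in the gas phase of 8.9 kcal/mol above the complex of the two partners, with 2.14 Å for C4-N3 (bond order 0.24), 2.90 Å for S6-C8 (0.14).

Where does the transition state lie? The transition state is reached at 32% of the stretch of the path in which the bonds change.

How high is the barrier? The calculation gives a barrier that comes to 9.4 kcal/mol above the complex of the two partners, in electronic energy at B3LYP-D3(BJ)/def2-SVP in the gas phase. Next to it stands a barrier that comes to 11.5 kcal/mol above the complex of the two partners, in electronic energy at ωB97M-V/def2-TZVP//B3LYP-D3(BJ)/def2-SVP in the gas phase.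

Is that transition state early or late? At the transition state the two forming bonds stand, on average, at 26% of their change in bond order; under 40% counts as early and over 60% as late, so it is early; the per cent of the stretch measures something else, the place on the way. Along the path the bonds change in one stage.

Now look at C4-N3 and S6-C8 once more, on the product side of the transition state. The point at 97% of the stretch of the path in which the bonds change has an electronic energy at B3LYP-D3(BJ)/def2-SVP in the gas phase of 19.8 kcal/mol below the complex of the two partners, with 1.44 Å for C4-N3 (bond order 1.00), 1.93 Å for S6-C8 (0.89).

The point at 97% of that stretch is not the path's end: its energy stands 6.4 kcal/mol above the minimum at the product end of the path. Over the whole path you get a reaction energy that comes to -26.2 kcal/mol between the minima at the two ends of the path, in electronic energy at B3LYP-D3(BJ)/def2-SVP in the gas phase. For steps of this kind the more reliable ωB97M-V/def2-TZVP puts the reaction energy about 11 kcal/mol lower than B3LYP-D3(BJ)/def2-SVP does, which would make it about -37 kcal/mol for this step.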